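On seeing `N#CC[C:6](=[O:2])[CH2:1][SiH3:7]>>N#CC[C:6]([O:2][SiH3:7])=[CH2:1]`, the forecaster pictured a cyclic arrangement with silicon bridging C1 and O2. It reasoned that silicon would tolerate a fifth contact. It also reasoned that the cyclic arrangement would force poor overlap between silicon and both termini, and that the carbonyl pi bond would have to be reorganised.

As drawn, from left to right, this step is a 1,3-shift of a silyl group from carbon to oxygen.

What can be read off the drawing? C1 carries the silyl group and is joined to C6, the carbonyl carbon, and C6 also bears the cyanomethyl group. Si7-O2 forms and Si7-C1 breaks in the same step. C1-C6 rises to a double bond, and C6-O2 drops to a single bond.

How high should the climb be? The forecaster reasoned that the cyanomethyl group would lower the nucleophilicity of O2 and raise the barrier. The bare silyl group was thought to keep the barrier from climbing further. It concluded that the shift would be slow thermally.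

What should the transition state look like? The forecaster assumed that trading a silicon-carbon bond for a stronger silicon-oxygen bond would outweigh the loss of the carbonyl pi bond. It expected an exothermic step on those terms. It reasoned that such a step would shift the transition state toward the reactant side. It expected Si7-C1 to be partly stretched, and it expected Si7-O2 to remain long. It judged the transition state central because both bonds should be substantially engaged.

Now the height, as the calculation has it. Here the level is ωB97M-V/def2-TZVP//B3LYP-D3(BJ)/def2-SVP in the gas phase, energies are told in enthalpy and a barrier is measured from the minimum at the reactant end of the path, save where something else is named. The climb for this shift comes out as a 28.1 kcal/mol barrier at ωB97M-V/def2-TZVP//B3LYP-D3(BJ)/def2-SVP in the gas phase, in enthalpy, above the minimum at the reactant end of the path. The blind forecast of 36.0 kcal/mol for the barrier in enthalpy above the minimum at the reactant end of the path at ωB97M-V/def2-TZVP//B3LYP-D3(BJ)/def2-SVP in the gas phase came out 7.9 kcal/mol too high.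

What lies beyond the top? For the step as a whole the calculation places a reaction energy of -8.9 kcal/mol at ωB97M-V/def2-TZVP//B3LYP-D3(BJ)/def2-SVP in the gas phase, in enthalpy, between the minima at the two ends of the path. Along the way, the path has a single stage.

Next, the bond to carbon. The path starts with Si7-C1 at 1.90 Å at the reactant end of the path. Next comes Si7-C1 at 2.26 Å at the transition state. The forecast of 2.30 Å for Si7-C1 came out 0.04 Å too long, which counts as a hit.

The bond to oxygen is the other partner at silicon. The optimised structure has Si7-O2 at 1.95 Å. The forecast of 1.98 Å for Si7-O2 came out 0.03 Å too long, which counts as a hit. The path then ends with Si7-O2 at 1.69 Å at the product end of the path.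

What kind of transition state is this? The bond orders are of Wiberg's kind, in the IAO basis and the charges are IAO charges, at B3LYP-D3(BJ)/def2-SVP. The migrating atom appears as Si7 with a charge of 0.64 e at the reactant end of the path and then as Si7 with a charge of 0.76 e at the transition state. The oxygen appears as O2 with a charge of -0.38 e at the reactant end of the path and then as O2 with a charge of -0.50 e at the transition state.

The two bonds at silicon show an Si7-O2 bond order of 0.42 and an Si7-C1 bond order of 0.40. The two bonds around C6 show a C1-C6 bond order of 1.39 and a C6-O2 bond order of 1.38. Si7-O2 has covered 53% of the way to its product bond order, and Si7-C1 has covered 56% of the way to its product bond order. On average the two forming and breaking bonds stand at 55% of their change in bond order, with a synchronicity of 0.98 at the transition state. Si7-C1 and Si7-O2 are about equally far along at the transition state. The blind forecast that the transition state would be central holds: this is a central transition state.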